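The bonds to be made and broken are read from the labelled reaction `CN(C)C(=O)[C@H]1C[C@H:5]2[N:7]=[N:1][C@@H:6]1[CH:8]=[N:2]2>>CN(C)C(=O)[C@H]1C[CH:5]=[N:2][CH:8]=[CH:6]1.[N:1]#[N:7]`: C6-N1 and N7-C5 break, and no bond forms between atoms that were apart. The reactant `CN(C)C(=O)[C@H]1C[C@@H:5]2[N:2]=[CH:8][C@H:6]1[N:1]=[N:7]2` is a bicyclic molecule with two bridgehead carbons, C5 and C6, each carrying one hydrogen. Three bridges of two atoms join them. One is the azo unit, with N7 on C5 and N1 on C6, the two nitrogens doubly bonded to each other. The second is the imine unit, with N2 on C5 and C8 on C6, and a double bond between N2 and C8. The third is saturated: a methylene group on C5 and, on C6, a ring carbon that bears the dimethylamide group. C5 thus has the methylene carbon and N2 as its remaining neighbours, whereas C6 has the amide-bearing carbon and C8, so the two carbon-nitrogen bonds to be cut are unrelated by symmetry.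

Cutting C6-N1 and N7-C5 removes the azo bridge whole, and N1 and N7 leave as dinitrogen, `[N:1]#[N:7]`. N1-N7 rises to a triple bond. What stays behind is a ring of six atoms: C5, N2, C8, C6, the amide-bearing carbon and the methylene carbon. This ring stands in the reactant as well; the step keeps its atoms and redistributes its bonds. Each bridgehead carbon loses a bond to nitrogen and makes it up within the ring: C5-N2 rises to a double bond, C6-C8 rises to a double bond, and N2-C8 drops to a single bond. The electrons balance: the two sigma pairs of the breaking bonds and the pi pair of the imine unit become three pi pairs, one each in C5-N2, C6-C8 and N1-N7. The product `CN(C)C(=O)[C@@H]1[CH:6]=[CH:8][N:2]=[CH:5]C1` has a double bond at each end of N2-C8. C5 and C6 cease to be stereocentres, while the carbon bearing the dimethylamide group keeps all four of its substituents. The height of the barrier to this reorganisation is the question left for the calculation.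

Each number in a solvent rests on single points at the gas-phase geometries, in electronic energy at B3LYP-D3(BJ)/def2-SVP, and is set against the gas phase; the barrier is counted from the minimum at the reactant end of the path; up to 0.5 kcal/mol counts as about the same. For this step the calculation gives a barrier of 7.4 kcal/mol in the gas phase. Acetonitrile raises the barrier by 2.1 kcal/mol in the conductor-like model and raises it by 2.6 kcal/mol in SMD. Toluene raises the barrier by 1.1 kcal/mol in the conductor-like model and raises it by 1.2 kcal/mol in SMD. Acetonitrile leaves the barrier 1.0 kcal/mol above where toluene leaves it, both in the conductor-like model. Charges are IAO charges. The labelled atoms are, as drawn, the bridgehead carbons C5 and C6, the azo nitrogens N1 and N7, and the imine atoms N2 and C8; at them C6-N1 and N7-C5 break, C5-N2, C6-C8 and N1-N7 gain bond order, and N2-C8 drops to a single bond. The labelled atoms bear about as much charge, whatever its sign, at the transition state as at the reactant end of the path. In every 100 steps computed alike whose labelled atoms bear about as much charge, signs aside, at the transition state, acetonitrile in the conductor-like model lowers the barrier in 54, raises it in 13 and leaves it about the same in 33: this step belongs to the 13 with the higher barrier; in SMD acetonitrile raises this step's barrier.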